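Notes to self, starting from the drawing: `C[CH2:6][OH:8].C/[N:9]=[CH:5]/CC(F)(F)F>>C[CH:6]=[O:8].C[NH:9][CH2:5]CC(F)(F)F`. On the left, `C[CH2:6][OH:8]` is ethanol: C6 carries a methyl group, O8, H6 and one further hydrogen, and O8 carries H8. Its partner `C/[N:9]=[CH:5]/CC(F)(F)F` is an imine: N9 carries a methyl group and is double-bonded to C5, while C5 carries one hydrogen and a methylene group that ends in a trifluoromethyl group. The step drawn here, read from left to right, is an uncatalysed transfer of two hydrogens from an alcohol to an imine.

On the right, `C[CH:6]=[O:8]` is acetaldehyde, with C6 double-bonded to O8. The other product, `C[NH:9][CH2:5]CC(F)(F)F`, is a secondary amine: N9 is bonded to its methyl group, the former H8 and C5. New on the product side are H6-C5 and H8-N9. Gone are H6-C6 and O8-H8. H6 passes from C6 to C5, and H8 passes from O8 to N9. C6-O8 rises to a double bond, and C5-N9 drops to a single bond. C5 is now a methylene carbon, bonded to N9 and to the methylene group bearing the trifluoromethyl group.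

The two levels differ in how the energy is computed, not in the structures: the geometries are those of B3LYP-D3(BJ)/def2-SVP; a reaction energy is the difference between the separate, relaxed molecules of the two sides; all energies are electronic energies in the gas phase. At B3LYP-D3(BJ)/def2-SVP this step's reaction energy is -8.2 kcal/mol; at B3LYP-D3(BJ)/def2-TZVP it is -5.8 kcal/mol, a shift of +2.4 kcal/mol. Within the class, over 188 counted steps, the median shift is +2.1 kcal/mol, with eight of ten between +1.2 kcal/mol and +3.2 kcal/mol; this step is among those counted and lies inside that span. Given a further step of the class, the class's rule gives that step's reaction energy at B3LYP-D3(BJ)/def2-TZVP as the one at B3LYP-D3(BJ)/def2-SVP plus 2.1 kcal/mol, allowing 1.1 kcal/mol, that span's farthest reach from its median; that margin is on the change of level alone; 1.1 kcal/mol of margin on a median of 2.1 kcal/mol is more than half: what carries to a further step is the direction of the shift more than its size. On this step: -8.2 kcal/mol plus 2.1 kcal/mol gives -6.1 kcal/mol; at B3LYP-D3(BJ)/def2-TZVP the calculation gives -5.8 kcal/mol, a gap of 0.3 kcal/mol, inside the margin; if the 2.1 kcal/mol is left out, the gap comes to 2.4 kcal/mol.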